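How do I read this step, and what should I allow for its barrier on a next step of the same kind?

Begin with the groups on the reacting atoms in `C[C:9](=C\O)/[C:8]([OH:7])=[CH:6]\N>>[H]/[O+:7]=[C-:8]\[CH:6](N)/[C:9](C)=C/O`: C8 carries the hydroxyl oxygen O7, C6 carries an amino group and a hydrogen, and C9 carries a methyl group and a double bond to a carbon with a second hydroxyl group. This step is classed by the bonds that change in it: a carbon-carbon bond forms, a carbon-carbon bond breaks, a carbon-oxygen single bond becomes a double bond and a carbon-carbon double bond becomes a single bond; the other members are steps that start from one molecule, taken from a public data set and computed anew, that share this pattern. The sorting looks at the changing bonds and at which of them share an atom, at nothing beyond in the molecule; the members hold up to 10 non-hydrogen atoms.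

The reactant is one open chain of four carbons with two carbon-carbon double bonds, one between C8 and C6 and one from C9 to the end carbon with the hydroxyl group; the single bond C8-C9 joins them. C9 is bonded to C8 in the reactant and to C6 in the product: C9-C6 forms and C8-C9 breaks. At the saddle point C6, C8 and C9 form a three-membered ring, with O7 outside it. C8-O7 rises to a double bond, and C8-C6 drops to a single bond. In the product C6 bears C8, C9, the amino group and a hydrogen, all through single bonds. C8 bears C6 and O7, with no hydrogen and a formal negative charge, and O7, double-bonded and bearing a hydrogen, has a formal positive charge.

The geometries come from B3LYP-D3(BJ)/def2-SVP; the barriers, electronic energies in the gas phase, count from the minimum at the reactant end of the path. This step's barrier reads 66.5 kcal/mol at B3LYP/def2-SVP and 66.6 kcal/mol at B3LYP-D3(BJ)/def2-SVP, a move by +0.1 kcal/mol. In its class, 73 steps computed alike, the same change comes to -0.4 kcal/mol in the median and to between -0.9 kcal/mol and +0.3 kcal/mol in eight of ten: this step lies inside that span. From B3LYP/def2-SVP to B3LYP-D3(BJ)/def2-SVP the class hardly moves in the median, by -0.4 kcal/mol; a next step of this class computed alike is best given the allowance: 0.7 kcal/mol around its barrier at B3LYP/def2-SVP with the median added, which held for eight of ten or more of the counted steps. Taken as it is, this step's barrier at B3LYP/def2-SVP misses the one at B3LYP-D3(BJ)/def2-SVP by 0.1 kcal/mol; adding the median gives 66.1 kcal/mol and leaves 0.5 kcal/mol: within the allowance; here the barrier at B3LYP/def2-SVP taken as it is lies nearer than the sum. This step is one of the 73 steps counted.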